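`COC[C:7](COC)=[C:2]=O.[CH:4]#[CH:5]`

C7-C5 and C2-C4 have to be made, and C7-C2 has to give up its double bond and C4-C5 its triple bond, in `COC[C:7](COC)=[C:2]=O.[CH:4]#[CH:5]>>COC[C:7]1(COC)[C:2](=O)[CH:4]=[CH:5]1`. The step drawn here, read from left to right, is a [2+2] cycloaddition of a ketene with an alkyne to a cyclobutenone. The left side holds two molecules. One is the ketene, in which C7 is double-bonded to C2 and C2 is double-bonded to oxygen; C7 also carries two methoxymethyl groups, each attached through its methylene carbon. The other is ethyne, whose carbons C4 and C5 each bear one hydrogen. The right side holds one molecule, the cyclobutenone, with a four-membered ring. C7-C5 forms between the ketene carbon that bears the methoxymethyl groups and one ethyne carbon. C2-C4 forms between the ketene carbon that bears oxygen and the other ethyne carbon. C7-C2 drops to a single bond. C4-C5 stands in the product as the carbon-carbon double bond of the ring. C2 is the carbonyl carbon of the product, with C7 and C4 as its carbon neighbours. C7 has four carbon neighbours: C2, C5 and the two methylene carbons. Reaction energies are differences between the separate, relaxed molecules of the two sides; all energies are electronic energies in the gas phase; both levels are run on one set of geometries, from B3LYP-D3(BJ)/def2-SVP. For this step the calculation gives a reaction energy of -44.3 kcal/mol at B3LYP-D3(BJ)/def2-SVP and of -35.4 kcal/mol at B3LYP-D3(BJ)/def2-TZVP: a shift of +8.9 kcal/mol. For this class (76 counted steps), shifts run from +5.9 kcal/mol to +8.0 kcal/mol in eight cases of ten, with a median of +7.1 kcal/mol; this step is among those counted and lies over that span. For a further step of this class, add 7.1 kcal/mol to the value at B3LYP-D3(BJ)/def2-SVP, and the result estimates that step's reaction energy at B3LYP-D3(BJ)/def2-TZVP, allowing 1.2 kcal/mol, as far as that span reaches from the median; it is the shift's spread that the margin measures: how near either level comes to the true value is another matter. Worked on this step, -44.3 kcal/mol plus 7.1 kcal/mol makes -37.2 kcal/mol, against -35.4 kcal/mol at B3LYP-D3(BJ)/def2-TZVP; the difference, 1.8 kcal/mol, is outside the margin.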